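Which bonds have to be made and broken in `CC(=O)N/[CH:8]=[CH:7]/[O:6][CH2:3]/[CH:5]=[CH:2]/C>>CC(=O)N[C@@H:8]([C@H:2](C)[CH:5]=[CH2:3])[CH:7]=[O:6]`? Two bonds change outright. C8-C2 forms. O6-C3 breaks. The new bond joins the two carbons at the opposite ends of a chain of six atoms, and the lost bond is the middle link of that chain, between the ether oxygen and its methylene carbon.

What becomes of the two carbon-carbon double bonds of the reactant? Both are given up. C8-C7 drops to a single bond. C5-C2 drops to a single bond. On either side of the breaking link, C7-O6 rises to a double bond and C3-C5 rises to a double bond. That makes six bonds that change in this step, and five of them lie along the one chain C8, C7, O6, C3, C5, C2, while the sixth closes its two ends.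

Which groups end up where? In the reactant, O6 is an ether oxygen with C7 on one side and C3 on the other. C8 carries the nitrogen of the acetamide group, and C2 carries a methyl group. In the product, O6 is the oxygen of an aldehyde group at C7, and C3 is the methylene end of a vinyl group on C2. The acetamide group and the methyl group stay on C8 and C2, and these two carbons are now bonded to each other. Each of them bears four different groups as drawn, so the product has two stereocentres.

What shape do the reacting atoms take on the way? At the saddle point, the calculation has them in a ring of six atoms, a chair. Neither reactant nor product holds a ring as drawn.

How high is the barrier of this step?

Each number in a solvent rests on single points at the gas-phase geometries, in electronic energy at B3LYP-D3(BJ)/def2-SVP, and is set against the gas phase; the barrier is counted from the minimum at the reactant end of the path; up to 0.5 kcal/mol counts as about the same. The calculation finds a barrier of 21.2 kcal/mol in the gas phase.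

In acetonitrile the conductor-like model lowers the barrier by 1.1 kcal/mol and SMD lowers it by 0.6 kcal/mol. In toluene the conductor-like model lowers the barrier by 0.6 kcal/mol and SMD raises it by 0.1 kcal/mol: the second counts as about the same as in the gas phase. Between the two solvents in the conductor-like model the barrier differs by 0.5 kcal/mol, which counts as about the same.

By charge is meant the IAO charge. The labelled atoms are C8, C7, O6, C3, C5 and C2 of the chain as drawn, and at them C8-C2 forms, O6-C3 breaks, C7-O6 rises to a double bond, C3-C5 rises to a double bond, C8-C7 drops to a single bond and C5-C2 drops to a single bond. The labelled atoms bear 0.27 e more charge, whatever its sign, at the transition state than at the reactant end of the path. In every 100 steps computed alike whose labelled atoms bear over 0.10 e more charge, signs aside, at the transition state, acetonitrile in the conductor-like model lowers the barrier in 64, raises it in 16 and leaves it about the same in 20: this step belongs to the 64 with the lower barrier; in SMD acetonitrile lowers this step's barrier.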